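In the azide `CC[N:3]=[N+:7]=[N-:2]` an ethyl group sits on N3, N7 stands in the middle of the chain and N2 is the bare end. In the alkyne `C[C:9]#[C:5]COC(C)=O` a methyl group sits on C9, and C5 carries a methylene group that leads through oxygen to an acetyl group. The step as drawn is `CC[N:3]=[N+:7]=[N-:2].CC(=O)OC[C:5]#[C:9]C>>CC[n:3]1[n:7][n:2][c:5](COC(C)=O)[c:9]1C`. The bonds N3-C9 and N2-C5 form, and the product holds a ring of five atoms in which the ethyl-bearing nitrogen stands next to the methyl-bearing carbon. The step drawn here, read from left to right, is a 1,3-dipolar cycloaddition of an azide to an alkyne.

How high is the barrier of this step, and what does that number count? Here the level is ωB97M-V/def2-TZVP//B3LYP-D3(BJ)/def2-SVP in the gas phase, energies are told in electronic energy and a barrier is measured from the separated molecules, save where something else is named. The step has a barrier of 18.6 kcal/mol at ωB97M-V/def2-TZVP//B3LYP-D3(BJ)/def2-SVP in the gas phase, in electronic energy, above the separated molecules.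

What becomes of that figure once zero-point energy enters? The calculation gives a barrier of 19.3 kcal/mol at ωB97M-V/def2-TZVP//B3LYP-D3(BJ)/def2-SVP in the gas phase, in electronic energy with zero-point energy, above the separated molecules. Going from electronic energy to electronic energy with zero-point energy at B3LYP-D3(BJ)/def2-SVP in the gas phase moves the barrier, counted from the separated molecules, by 0.7 kcal/mol: the two values count as about the same.

And in enthalpy? The step stands at a barrier of 18.9 kcal/mol at ωB97M-V/def2-TZVP//B3LYP-D3(BJ)/def2-SVP in the gas phase, in enthalpy, above the separated molecules. Going from electronic energy to enthalpy at B3LYP-D3(BJ)/def2-SVP in the gas phase moves the barrier, counted from the separated molecules, by 0.3 kcal/mol: the two values count as about the same.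

Free energy is the next kind to ask about. The step carries a barrier of 32.4 kcal/mol at ωB97M-V/def2-TZVP//B3LYP-D3(BJ)/def2-SVP in the gas phase, in free energy (harmonic, 1 atm), above the separated molecules. Going from electronic energy to free energy (harmonic, 1 atm) at B3LYP-D3(BJ)/def2-SVP in the gas phase raises the barrier, counted from the separated molecules, by 13.8 kcal/mol.

How do the soft vibrations enter? The treatment of low modes after Grimme gives each vibration an entropy between that of a harmonic oscillator and that of a free rotor, the closer to the rotor the softer the vibration, while zero-point energy and enthalpy stay harmonic. This treatment brings a barrier of 32.9 kcal/mol at ωB97M-V/def2-TZVP//B3LYP-D3(BJ)/def2-SVP in the gas phase, in free energy (low modes after Grimme, 1 atm), above the separated molecules. Going from electronic energy to free energy (low modes after Grimme, 1 atm) at B3LYP-D3(BJ)/def2-SVP in the gas phase raises the barrier, counted from the separated molecules, by 14.3 kcal/mol.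

What does the standard state do? Moving it gives a barrier of 30.5 kcal/mol at ωB97M-V/def2-TZVP//B3LYP-D3(BJ)/def2-SVP in the gas phase, in free energy (harmonic, 1 M), above the separated molecules. With the treatment of low modes, the step has a barrier of 31.0 kcal/mol at ωB97M-V/def2-TZVP//B3LYP-D3(BJ)/def2-SVP in the gas phase, in free energy (low modes after Grimme, 1 M), above the separated molecules. Going from electronic energy to free energy (harmonic, 1 M) at B3LYP-D3(BJ)/def2-SVP in the gas phase raises the barrier, counted from the separated molecules, by 11.9 kcal/mol. Going from electronic energy to free energy (low modes after Grimme, 1 M) at B3LYP-D3(BJ)/def2-SVP in the gas phase raises the barrier, counted from the separated molecules, by 12.4 kcal/mol.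

From where is the barrier counted? Up to here every figure starts at the separated molecules. From a second zero the step has a barrier of 26.0 kcal/mol at ωB97M-V/def2-TZVP//B3LYP-D3(BJ)/def2-SVP in the gas phase, in electronic energy, above the complex of the two partners. Counted from the complex of the two partners the barrier in electronic energy at B3LYP-D3(BJ)/def2-SVP in the gas phase is 10.2 kcal/mol higher than counted from the separated molecules. One caution: in a basis of this size each partner borrows the other's basis functions once the two are close, which lowers the complex and the transition state by a few kcal/mol against the separated molecules (basis-set superposition). Enthalpy from this zero comes to a barrier of 24.8 kcal/mol at ωB97M-V/def2-TZVP//B3LYP-D3(BJ)/def2-SVP in the gas phase, in enthalpy, above the complex of the two partners. Free energy comes to a barrier of 26.5 kcal/mol at ωB97M-V/def2-TZVP//B3LYP-D3(BJ)/def2-SVP in the gas phase, in free energy (harmonic, 1 atm), above the complex of the two partners.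

Where does the step lead? The step has a reaction energy of -67.9 kcal/mol at ωB97M-V/def2-TZVP//B3LYP-D3(BJ)/def2-SVP in the gas phase, in electronic energy, between the minima at the two ends of the path. The path has a reaction energy of -65.2 kcal/mol at B3LYP-D3(BJ)/def2-SVP in the gas phase, in electronic energy, between the minima at the two ends of the path.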